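In `C[C:3]#[N+:4][S-:5].C[C:6](C)=[CH:1]c1ccco1>>C[C:3]1=[N:4][S:5][C@@H:1](c2ccco2)[C:6]1(C)C`, C3 carries a methyl group and is bonded to N4, which is in turn bonded to the terminal sulfur S5. On the alkene, C6 carries two methyl groups, while C1 carries one hydrogen and a furan ring, joined through the ring carbon next to the oxygen. The drawn product links C3 to C6 and S5 to C1, so two bonds form: C3-C6 and S5-C1. The ring closed in the product has five atoms: C3, N4, S5, C1 and C6. C6-C1 drops to a single bond, and C3-N4, triple in the reactant as drawn, is double in the product. The two methyl groups remain on C6, and the furan ring remains on C1, which is now bonded to sulfur.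

As drawn, from left to right, this step is a 1,3-dipolar cycloaddition of a nitrile sulfide to an alkene.

The saddle point of this step and the minima on both sides were optimised at B3LYP-D3(BJ)/def2-SVP, and each further level named below is a single point on those geometries. How high is the barrier at the level of the geometry, what reaction energy goes with it, and how far do the numbers differ at the other levels?

The level is B3LYP-D3(BJ)/def2-SVP in the gas phase and the energies are given in electronic energy, unless something else is named; a barrier is counted from the separated molecules. The calculation gives an 8.4 kcal/mol barrier in electronic energy above the separated molecules at B3LYP-D3(BJ)/def2-SVP in the gas phase. The step as a whole comes with a -37.0 kcal/mol reaction energy in electronic energy between the separate, relaxed molecules of the two sides at B3LYP-D3(BJ)/def2-SVP in the gas phase.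

The first single point changes the basis set alone. It yields an 11.1 kcal/mol barrier in electronic energy above the separated molecules at B3LYP-D3(BJ)/def2-TZVP//B3LYP-D3(BJ)/def2-SVP in the gas phase. For the step as a whole, the same single point has a -34.1 kcal/mol reaction energy in electronic energy between the separate, relaxed molecules of the two sides at B3LYP-D3(BJ)/def2-TZVP//B3LYP-D3(BJ)/def2-SVP in the gas phase. In electronic energy in the gas phase, the change from B3LYP-D3(BJ)/def2-SVP to B3LYP-D3(BJ)/def2-TZVP//B3LYP-D3(BJ)/def2-SVP raises the barrier, counted from the separated molecules, by 2.7 kcal/mol.

Then comes a single point in which functional and basis set both differ from those of the geometry. The saddle point here has a 19.4 kcal/mol barrier in electronic energy above the separated molecules at B3LYP/6-31G(d)//B3LYP-D3(BJ)/def2-SVP in the gas phase. The two sides of the step are separated by a -25.6 kcal/mol reaction energy in electronic energy between the separate, relaxed molecules of the two sides at B3LYP/6-31G(d)//B3LYP-D3(BJ)/def2-SVP in the gas phase. In electronic energy in the gas phase, the change from B3LYP-D3(BJ)/def2-SVP to B3LYP/6-31G(d)//B3LYP-D3(BJ)/def2-SVP raises the barrier, counted from the separated molecules, by 11.0 kcal/mol.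

The next single point keeps that basis set and takes another functional. It yields a 13.8 kcal/mol barrier in electronic energy above the separated molecules at M06-2X/6-31G(d)//B3LYP-D3(BJ)/def2-SVP in the gas phase. The step as a whole then has a -43.2 kcal/mol reaction energy in electronic energy between the separate, relaxed molecules of the two sides at M06-2X/6-31G(d)//B3LYP-D3(BJ)/def2-SVP in the gas phase. In electronic energy in the gas phase, the change from B3LYP-D3(BJ)/def2-SVP to M06-2X/6-31G(d)//B3LYP-D3(BJ)/def2-SVP raises the barrier, counted from the separated molecules, by 5.4 kcal/mol.

The final single point has a functional and a basis set of its own. The saddle point here has a 14.3 kcal/mol barrier in electronic energy above the separated molecules at ωB97X-D/6-311+G(d,p)//B3LYP-D3(BJ)/def2-SVP in the gas phase. For the step as a whole, the calculation arrives at a -43.8 kcal/mol reaction energy in electronic energy between the separate, relaxed molecules of the two sides at ωB97X-D/6-311+G(d,p)//B3LYP-D3(BJ)/def2-SVP in the gas phase. In electronic energy in the gas phase, the change from B3LYP-D3(BJ)/def2-SVP to ωB97X-D/6-311+G(d,p)//B3LYP-D3(BJ)/def2-SVP raises the barrier, counted from the separated molecules, by 5.9 kcal/mol.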